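`C[C:6](=[CH2:3])/[CH:4]=[CH:8]/C.O=[N+]([O-])[CH:5]=[CH2:7]`

Let us start with the bonds. C3-C7 forms and C8-C5 forms; those are the two new bonds between the diene `[CH2:3]=[C:6](C)/[CH:4]=[CH:8]/C` and its partner `[CH2:7]=[CH:5][N+](=O)[O-]`. Inside the diene, C3-C6 drops to a single bond, C4-C8 drops to a single bond, and C6-C4 rises to a double bond. In the nitroalkene, C7-C5 drops to a single bond. With labels, the whole step is `C[C:6](=[CH2:3])/[CH:4]=[CH:8]/C.O=[N+]([O-])[CH:5]=[CH2:7]>>C[C:6]1=[CH:4][C@H:8](C)[C@H:5]([N+](=O)[O-])[CH2:7][CH2:3]1`.

We read the substitution off the drawing. C6 carries a methyl group, C8 carries another, and C5 carries the nitro group. In the product, C8 and C5 are neighbours, so the methyl-bearing carbon ends up next to the nitro-bearing one. The product `CC1=C[C@H](C)[C@H]([N+](=O)[O-])CC1` is a six-membered carbocycle.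

At the saddle point the reacting atoms form a ring of six atoms, and the approach is endo. The saddle point and the minima on both sides were optimised at B3LYP-D3(BJ)/def2-SVP in the gas phase; every other level we write up is a single point on those structures.

Now we need an energy, and with it a convention: unless something else is named, an energy here is an electronic energy at B3LYP-D3(BJ)/def2-SVP in the gas phase, and a barrier is counted from the separated molecules.

How high is the barrier at the level of the geometries, and what does each of the other levels make of it? Going through the levels one by one, keeping the structures of the saddle point and of the minima on both sides as B3LYP-D3(BJ)/def2-SVP gave them, the barrier in electronic energy above the separated molecules in the gas phase is 4.0 kcal/mol at B3LYP-D3(BJ)/def2-SVP, 13.7 kcal/mol at B3LYP/def2-SVP, 2.5 kcal/mol at PBE0-D3(BJ)/def2-SVP, 6.3 kcal/mol at PBE0-D3(BJ)/def2-TZVP, 12.7 kcal/mol at ωB97M-V/def2-TZVP and 12.7 kcal/mol at ωB97X-D/def2-TZVP.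

What is the part of the dispersion term? Here, at B3LYP-D3(BJ)/def2-SVP, in electronic energy, the D3(BJ) dispersion term lowers the barrier, counted from the separated molecules, by 9.8 kcal/mol.

How does the energy of the product side come out? For the geometries' own level we write a reaction energy in electronic energy between the separate, relaxed molecules of the two sides at B3LYP-D3(BJ)/def2-SVP in the gas phase that comes to -49.4 kcal/mol. The calculation also gives a reaction energy in electronic energy between the separate, relaxed molecules of the two sides at PBE0-D3(BJ)/def2-SVP//B3LYP-D3(BJ)/def2-SVP in the gas phase that comes to -59.4 kcal/mol. On the board next to it goes a reaction energy in electronic energy between the separate, relaxed molecules of the two sides at PBE0-D3(BJ)/def2-TZVP//B3LYP-D3(BJ)/def2-SVP in the gas phase that comes to -52.7 kcal/mol. Then we have a reaction energy in electronic energy between the separate, relaxed molecules of the two sides at ωB97M-V/def2-TZVP//B3LYP-D3(BJ)/def2-SVP in the gas phase that comes to -50.2 kcal/mol.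

Now the shifts against the geometries' own level, in the same order. To begin, going from B3LYP-D3(BJ)/def2-SVP to PBE0-D3(BJ)/def2-SVP//B3LYP-D3(BJ)/def2-SVP, in electronic energy in the gas phase, lowers the barrier, counted from the separated molecules, by 1.5 kcal/mol. Next, going from B3LYP-D3(BJ)/def2-SVP to PBE0-D3(BJ)/def2-TZVP//B3LYP-D3(BJ)/def2-SVP, in electronic energy in the gas phase, raises the barrier, counted from the separated molecules, by 2.3 kcal/mol. Then, going from B3LYP-D3(BJ)/def2-SVP to ωB97M-V/def2-TZVP//B3LYP-D3(BJ)/def2-SVP, in electronic energy in the gas phase, raises the barrier, counted from the separated molecules, by 8.7 kcal/mol. And finally, going from B3LYP-D3(BJ)/def2-SVP to ωB97X-D/def2-TZVP//B3LYP-D3(BJ)/def2-SVP, in electronic energy in the gas phase, raises the barrier, counted from the separated molecules, by 8.8 kcal/mol.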